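Bonds to make and break in `F[C:4][F:3].CC[C:7]#[C:2]C[Si](C)(C)C>>CC[C:7]1=[C:2](C[Si](C)(C)C)[C@:4]1(F)[F:3]`: C4-C7 and C4-C2 are the new ones, and no bond drawn on the left is gone on the right. As drawn, from left to right, this step is an addition of a singlet carbene to an alkyne (a cyclopropene forms).

Left side, the carbene: `F[C:4][F:3]` is difluorocarbene, one carbon, C4, with two fluorines, one of them F3, and no further substituent. Left side, the alkyne: `CC[C:7]#[C:2]C[Si](C)(C)C` has its triple bond between C7 and C2. C7 bears an ethyl group. C2 bears a methylene that links it to a trimethylsilyl group, so the silicon stands one carbon away from the reacting atom. Right side, one molecule and no by-product: `CC[C:7]1=[C:2](C[Si](C)(C)C)[C:4]1(F)[F:3]`, with a three-membered all-carbon ring made of C4, C7 and C2. C4 has four single bonds in the product, to C7, to C2 and to its two fluorines. C7-C2 is triple on the left and double in the ring. No hydrogen sits on C4, C7 or C2, on either side.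

Reaction energies are differences between the separate, relaxed molecules of the two sides; the energies are electronic, in the gas phase; only the level of the energy changes: the geometries are those of B3LYP-D3(BJ)/def2-SVP. At M06-2X/def2-TZVP this step's reaction energy is -55.6 kcal/mol; at ωB97M-V/def2-TZVP it is -52.8 kcal/mol, a shift of +2.8 kcal/mol. Within the class, over 239 counted steps, the same change of level shifts the reaction energy by +2.7 kcal/mol in the median, by +1.9 kcal/mol to +3.4 kcal/mol in eight of ten; this step is among those counted and lies inside that span. For a further step of this class, add 2.7 kcal/mol to its reaction energy at M06-2X/def2-TZVP to estimate the one at ωB97M-V/def2-TZVP, usually to within 0.8 kcal/mol, that span's farthest reach from its median; it is the shift's spread that the margin measures: how near either level comes to the true value is another matter. This step by the rule: -55.6 kcal/mol plus 2.7 kcal/mol comes to -52.9 kcal/mol; the value computed at ωB97M-V/def2-TZVP is -52.8 kcal/mol, a gap of 0.1 kcal/mol, inside the margin.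

How often such an estimate holds was counted on some computed cases of the class; for further cases it may hold less often.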